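In the alkyne `CCC(C)(C)[C:6]#[CH:7]`, C7 is the end carbon of the triple bond and carries one hydrogen, while C6 carries a carbon bearing two methyl groups and an ethyl group. In the sulfenic acid `C[S:5][OH:9]`, S5 carries a methyl group and O9, and O9 carries H9. The product is the vinyl sulfoxide `CCC(C)(C)/[CH:6]=[CH:7]/[S@:5](C)=[O:9]`. As drawn, from left to right, this step is a syn addition of a sulfenic acid to an alkyne over five centres, giving the vinyl sulfoxide.

H9 passes from O9 to C6: O9-H9 breaks and C6-H9 forms. C7-S5 is the other new bond, joining the sulfur to the end carbon of the alkyne. C6-C7 is a triple bond in the alkyne and a double bond in the product. The sulfur-oxygen bond is drawn single in the acid and double in the sulfoxide. In the product, S5 carries the methyl group, O9 and C7, and the drawing gives the sulfur a defined configuration. C6 carries the former H9 and the carbon with the two methyl groups and the ethyl group, and C7 carries S5 and its own hydrogen. The sulfur on C7 and the alkyl group on C6 stand on opposite sides of the double bond as drawn.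

The geometries come from B3LYP-D3(BJ)/def2-SVP and stay the same at both levels; all energies are electronic energies in the gas phase; a reaction energy is the difference between the separate, relaxed molecules of the two sides. This step's reaction energy is -27.8 kcal/mol at M06-2X/def2-TZVP and -30.8 kcal/mol at ωB97M-V/def2-TZVP; the shift is -3.0 kcal/mol. Over 289 counted steps of this class, the median shift is -2.9 kcal/mol, with eight of ten between -3.4 kcal/mol and -2.6 kcal/mol; this step is among those counted and lies inside that span. With a further step of this class in hand, take 2.9 kcal/mol off the value at M06-2X/def2-TZVP, and the result estimates its reaction energy at ωB97M-V/def2-TZVP, usually to within 0.5 kcal/mol, as far as that span reaches from the median; what the margin covers is the shift's spread among the counted steps, not the error of either level. On this step: -27.8 kcal/mol less 2.9 kcal/mol gives -30.7 kcal/mol, where ωB97M-V/def2-TZVP gives -30.8 kcal/mol, 0.1 kcal/mol away, inside the margin.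

How often such an estimate holds was counted on some computed cases of the class; for further cases it may hold less often.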